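`c1ccc(O/[CH:7]=[CH:6]/[O:1][CH2:9][C:5]#[CH:2])cc1>>c1ccc(O[C@@H:7]([CH:2]=[C:5]=[CH2:9])[CH:6]=[O:1])cc1`

`N#Cc1ccc(/[CH:7]=[CH:6]/[O:1][CH2:9][C:5]#[CH:2])cc1>>N#Cc1ccc([C@H:7]([CH:2]=[C:5]=[CH2:9])[CH:6]=[O:1])cc1`

Each of the two reactions drawn here, read from left to right, is a propargyl Claisen-type [3,3]-sigmatropic rearrangement to an allene.

What stays the same in both: a chain running C7, C6, O1, C9, C5, C2, with a double bond between C7 and C6, an ether oxygen O1 linking C6 to the methylene carbon C9, and a terminal alkyne, C5 triple-bonded to C2. The phenoxy member and the 4-cyanophenyl member share all of this, and their bond changes are identical. C7-C2 forms and O1-C9 breaks. C6-O1 rises to a double bond, C7-C6 drops to a single bond, C9-C5 rises to a double bond, and C5-C2 goes from triple to double. At the transition state the reacting atoms form a ring of six atoms. The one changed group sits on C7, an end of the new bond. In the phenoxy member it is a phenoxy group, bound to C7 through its oxygen. In the 4-cyanophenyl member it is a benzene ring bound to C7 through a ring carbon, with the cyano group at the para position, further off from the reacting atoms. Each product keeps its group on C7, which now also carries an aldehyde, C6 double-bonded to O1, and an allene running through C2, C5 and C9.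

Both levels use one set of geometries, optimised at B3LYP-D3(BJ)/def2-SVP; gaps of 1.0 kcal/mol or less are left uncalled; every barrier below is an electronic energy in the gas phase; a barrier means, for both members, the height above the reactant at its lowest located minimum.

At B3LYP-D3(BJ)/def2-SVP the barrier is 24.0 kcal/mol for the phenoxy member and 27.4 kcal/mol for the 4-cyanophenyl member; between the two lies a gap of 3.4 kcal/mol, the phenoxy member being the lower.

For the phenoxy member the barrier at B3LYP-D3(BJ)/def2-TZVP is 22.5 kcal/mol, for the 4-cyanophenyl member it is 25.8 kcal/mol, a gap of 3.3 kcal/mol with the phenoxy member as the lower.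

From B3LYP-D3(BJ)/def2-SVP to B3LYP-D3(BJ)/def2-TZVP the phenoxy member's barrier moves by -1.5 kcal/mol and the 4-cyanophenyl member's by -1.6 kcal/mol; the gap between the two, counted as the 4-cyanophenyl member's barrier less the phenoxy member's, changes from +3.4 kcal/mol to +3.3 kcal/mol, by 0.1 kcal/mol.

Taking the counted pairs of the class together, 79 pairs of 54 reactions, a barrier's move has a median size of 1.2 kcal/mol, a gap's move one of 0.3 kcal/mol, and eight of ten gaps move by no more than 0.4 kcal/mol; where the gap is called at B3LYP-D3(BJ)/def2-SVP, in 64 pairs, the order holds at B3LYP-D3(BJ)/def2-TZVP in 64, turns in none and is too close to call in none; this pair is among those counted.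

Turning to a further pair of the class, the gap at B3LYP-D3(BJ)/def2-TZVP is estimated as the gap at B3LYP-D3(BJ)/def2-SVP, plus or minus 0.4 kcal/mol in eight cases of ten; a single barrier is another matter: its median move, 1.2 kcal/mol, is at least twice the gap's, 0.3 kcal/mol; these numbers leave aside how near either level comes to the truth.

With 0.1 kcal/mol, the move of this pair's gap lies within the allowance of 0.4 kcal/mol; and the order stands: the lower barrier is the phenoxy member's at B3LYP-D3(BJ)/def2-SVP and at B3LYP-D3(BJ)/def2-TZVP.

How often such an estimate holds was counted on some computed cases of the class; for further cases it may hold less often.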